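`CCC[C:4](=[O:6])[CH:1]=[C:9]=[O:5].FC(F)(F)[CH:3]=[O:2]`

One group is swapped and nothing else: the carbonyl carbon C3 carries a trifluoromethyl group in `O=CC(F)(F)F` and a hydrogen in `C=O`. Each of these meets the same partner, `CCCC(=O)C=C=O`, and the trifluoromethyl case is drawn as `CCC[C:4](=[O:6])[CH:1]=[C:9]=[O:5].FC(F)(F)[CH:3]=[O:2]>>CCC[C:4]1=[CH:1][C:9](=[O:5])[O:2][C@@H:3](C(F)(F)F)[O:6]1`. Two bonds form in that drawing: O6-C3 and C9-O2. The swapped group sits directly on C3, an atom that gains a bond. C3-O2, C4-O6 and C1-C9 drop to single bonds, and C1-C4 rises to a double bond, on the way to the product. What does the swap do to the barrier? At the transition state, how long is each new bond, and how far has each come?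

For the energies, barriers are counted from the separated molecules; unless something else is named they are given in electronic energy, in the gas phase, at ωB97M-V/def2-TZVP//B3LYP-D3(BJ)/def2-SVP. Computed for both members, from the hydrogen member to the trifluoromethyl member the barrier in electronic energy above the separated molecules at ωB97M-V/def2-TZVP//B3LYP-D3(BJ)/def2-SVP in the gas phase goes down by 2.8 kcal/mol, from 2.7 kcal/mol to -0.1 kcal/mol.

Now to the transition states. The group stands on C3. The bond to ask about now is O6-C3. In the optimised structures, O6-C3 at the transition state of the hydrogen member, 2.19 Å, is longer than that bond at the transition state of the trifluoromethyl member, 1.99 Å. For progress along the bond, bond orders are Wiberg bond orders in the IAO basis, at B3LYP-D3(BJ)/def2-SVP. On that count, the share of its change in bond order that O6-C3 has made at the transition state of the trifluoromethyl member, 27%, is larger than that at the transition state of the hydrogen member, 15%.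

Then comes the other new bond, C9-O2, at the far end of the reacting atoms. Here the two members are about the same in the C9-O2 distance and the share of its change in bond order that C9-O2 has made, all at the transition state. Within the trifluoromethyl member, O6-C3 at the transition state of the trifluoromethyl member, 1.99 Å, is shorter than C9-O2, 2.17 Å. Within the hydrogen member, O6-C3 at the transition state of the hydrogen member, 2.19 Å, and C9-O2, 2.20 Å, are about the same, and at the transition state of the hydrogen member, O6-C3 and C9-O2 are about equally far along. Along the path, the transition state is early in both members.

Looking at where the step ends, the calculation shows that the reaction energy in electronic energy between the separate, relaxed molecules of the two sides at ωB97M-V/def2-TZVP//B3LYP-D3(BJ)/def2-SVP in the gas phase for the hydrogen member, -35.9 kcal/mol, is lower than that for the trifluoromethyl member, -33.4 kcal/mol. A second pair of barrier numbers comes from the level used for the geometries. In the calculation, the barrier in electronic energy above the separated molecules at B3LYP-D3(BJ)/def2-SVP in the gas phase for the trifluoromethyl member, -6.6 kcal/mol, is lower than that for the hydrogen member, -2.3 kcal/mol.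

Does the O6-C3 distance at the transition state go along with the barrier in this pair?

In this pair the lower barrier in electronic energy above the separated molecules at ωB97M-V/def2-TZVP//B3LYP-D3(BJ)/def2-SVP in the gas phase goes with the shorter O6-C3 distance at the transition state.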